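Take the reaction as drawn: `C[C:4]#[N+:8][S-:6].CC(C)(C)[C:2]#[CH:5]>>CC(C)(C)[c:2]1[s:6][n:8][c:4](C)[cH:5]1`. Which groups sit on the reacting atoms? In the first molecule, C4 carries a methyl group and is triple-bonded to N8, and N8 carries S6, which ends the chain. You see a positive formal charge on N8 and a negative formal charge on S6. In the alkyne, C2 carries a tert-butyl group, and its partner C5 carries one hydrogen. As drawn, from left to right, this step is a 1,3-dipolar cycloaddition of a nitrile sulfide to an alkyne.

What does this step do to these atoms? The chain has two ends, C4 and S6, and the alkyne has two ends, C5 and C2. Which end bonds to which? As drawn, C4 pairs with the hydrogen-bearing C5, and S6 pairs with C2, the carbon with the tert-butyl group. Two bonds form: C4-C5 and S6-C2. And the two triple bonds? C4-N8 and C5-C2 are both drawn triple on the left, and neither breaks. Each of them is a ring bond on the right, no longer drawn triple. N8 gains no new partner: it stays bonded to C4 and to S6.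

What is new on the right? Two molecules have become one, and nothing leaves. You now have a five-membered ring of three carbons, one nitrogen and one sulfur, with no formal charge on any atom. C4 bears the methyl group, C5 its hydrogen, and C2 the tert-butyl group along with its new bond to S6. Neither the methyl group nor the tert-butyl group has a bond that changes.

Counted from the separated molecules; in this class two molecules meet at the saddle point; all at B3LYP-D3(BJ)/def2-SVP, geometries and harmonic frequencies too, as ideal gases at 298.15 K and 1 atm each. From electronic to Gibbs free energy a barrier adds three changes: zero-point energy, thermal enthalpy, and entropy times minus the temperature. A correction of +11.0 kcal/mol leads from 6.2 kcal/mol in electronic energy to 17.2 kcal/mol in free energy. The entropy term alone comes to +10.7 kcal/mol: at the saddle point two molecules move as one unit, and free motion has turned into vibration. 337 reactions counted for the class: a median correction of +12.0 kcal/mol, four in five between +10.6 kcal/mol and +13.8 kcal/mol; here it lies inside that range. What to try on a further reaction of the class: add 12.0 kcal/mol, allow a margin of 1.8 kcal/mol; at least four cases in five stayed inside that. This reaction's own sum, 18.2 kcal/mol, misses the computed 17.2 kcal/mol by 1.0 kcal/mol: inside the margin.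

How often such an estimate holds was counted on some computed cases of the class; for further cases it may hold less often.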